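What has to change in the step `CC(=O)[O:1][C@:3]1(C)[N:5]=[N:6]1>>CC(=O)[O:1][C:3]C.[N:5]#[N:6]`, and what barrier does it carry? Two bonds have to break, C3-N5 and C3-N6, no bond forms as drawn, and N5-N6 rises to a triple bond. As drawn, from left to right, this step is a loss of dinitrogen from a diazirine to a carbene.

The reactant, `CC(=O)[O:1][C:3]1(C)[N:5]=[N:6]1`, is one neutral molecule with a three-membered ring made of C3, N5 and N6. The ring holds one double bond, N5-N6, and neither nitrogen carries a substituent: each is bonded to C3 and to the other nitrogen, and to nothing else. C3 has four bonds, to N5, to N6, to a methyl group and to O1, and it bears no hydrogen. O1 is the ester oxygen of an acetate: on its other side stands a carbonyl carbon, which carries a doubly bonded oxygen and a second methyl group. The reacting carbon therefore has one carbon substituent and one oxygen substituent outside the ring.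

One reactant gives two products, `C[C:3][O:1]C(C)=O` and `[N:5]#[N:6]`. Breaking C3-N5 and C3-N6 takes the ring apart, and the two nitrogens leave as a free molecule in which N5 and N6 are joined to each other alone. In the organic product no ring remains, and C3 now bears two substituents, the methyl group and O1. The acetyl group on O1 stays as drawn, no hydrogen moves, and no atom in the drawn structures carries a formal charge.

Barriers from the reactant at its lowest located minimum, in electronic energy, in the gas phase, on geometries optimised at B3LYP-D3(BJ)/def2-SVP. From B3LYP-D3(BJ)/def2-SVP to ωB97M-V/def2-TZVP this step's barrier goes from 34.5 kcal/mol to 36.1 kcal/mol: by +1.6 kcal/mol. Of its class 56 steps are computed alike: for them that move has a median of +1.3 kcal/mol, and eight of ten lie between -0.2 kcal/mol and +2.7 kcal/mol: this step lies inside that span. Add the class's median to a barrier at B3LYP-D3(BJ)/def2-SVP: in eight of ten or more of these steps the sum lay within 1.5 kcal/mol of the barrier at ωB97M-V/def2-TZVP; on a next step of the class allow for as much. This step's own sum, 35.8 kcal/mol, misses its barrier at ωB97M-V/def2-TZVP by 0.3 kcal/mol: within the allowance; taken as it is, the barrier at B3LYP-D3(BJ)/def2-SVP misses that at ωB97M-V/def2-TZVP by 1.6 kcal/mol; this step is itself among the 56 steps counted.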